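In the reactant `C=[C:1]([C:8]#N)/[C:6](C)=[N:5]/N` the atom C1 carries three things: a terminal methylene group, the cyano carbon C8, and C6. The atom C6 bears a methyl group and is drawn with a double bond to N5. The atom N5 in turn carries an amino group. In the product `C=[C:1]=[C:6](C)[N:5](N)[C:8]#N` the cyano group sits on N5. Two bonds are exchanged as drawn: C1-C8 breaks and N5-C8 forms. Alongside this exchange, C6-N5 drops to a single bond and C6-C1 rises to a double bond, so C1 becomes the middle carbon of a cumulated pair of double bonds. The four reacting atoms C1, C6, N5 and C8 form a ring of four atoms in the transition state.

From the structures alone, the forecaster pictured a shift of the cyano group across the unit of C1, C6 and N5, with C8 expected to be partly bonded to both ends on the way. The forecaster reasoned that the new bond to nitrogen should pay back roughly what the cumulated double bonds cost, so the transition state should sit in the middle of the path. The forecaster thought that an unassisted move through a four-centre arrangement should cost a good deal of energy, and it reasoned its way to a definite value for the barrier on that ground. The forecaster expected C1-C8 to stretch before C8 could come within bonding reach of N5, so that breaking would come ahead of forming. The forecaster also expected both changes to run in one continuous motion through a single transition state, with no resting place between.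

Following the path calls for two conventions. For the energies, what follows is electronic energy at B3LYP-D3(BJ)/def2-SVP in the gas phase wherever nothing else is named, with each barrier counted from the minimum at the reactant end of the path. For the bonds, bond orders are Wiberg bond orders in the IAO basis and charges are IAO charges.

The place to look at is the top of the path, where C8 is held between its old and its new partner. There, 70% into the stretch of the path in which the bonds change, the electronic energy at B3LYP-D3(BJ)/def2-SVP in the gas phase stands at 70.1 kcal/mol above the minimum at the reactant end of the path; N5-C8 is 1.47 Å long (bond order 0.90), C1-C8 is 1.90 Å long (0.47). The climb to this point comes out as a barrier of 70.1 kcal/mol in electronic energy above the minimum at the reactant end of the path at B3LYP-D3(BJ)/def2-SVP in the gas phase. On the same geometries the calculation also gives a barrier of 74.0 kcal/mol in electronic energy above the minimum at the reactant end of the path at ωB97M-V/def2-TZVP//B3LYP-D3(BJ)/def2-SVP in the gas phase. On the height of the barrier: the blind forecast of 36.0 kcal/mol for the barrier in electronic energy above the minimum at the reactant end of the path at B3LYP-D3(BJ)/def2-SVP in the gas phase came out 34.1 kcal/mol too low.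

Where on the path does this top lie? On the position: the blind forecast that the transition state would be central does not hold: judged by how far the bond changes have come, the transition state is late.

What remains is the stretch beyond the top, toward the product end, where the question is what still links C8 to the carbon it leaves. Close to the end of the stretch, 96% into the stretch of the path in which the bonds change, the electronic energy at B3LYP-D3(BJ)/def2-SVP in the gas phase stands at 54.8 kcal/mol above the minimum at the reactant end of the path; N5-C8 is 1.37 Å long (bond order 1.10), C1-C8 is 2.26 Å long (0.09).

Do the bond changes come in separate portions along the way? On the shape of the path: the blind forecast that the path would run in one stage holds: along the path the bonds change in one stage.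

The remaining question concerns the two bonds at C8. On the sequence: the forecast that C1-C8 would change before N5-C8 along the path has the numbers leaning against it: at the top they put the forming of N5-C8 ahead, though not by enough on every measure for a firm call.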